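`CS(=O)(=O)[N:8]=[N+:3]=[N-:9].C1[CH:6]=[CH:1]1`

Which number is "the barrier" of this step, when several different values get quoted for one saddle point?

Look at the ring of five atoms in which the bonds change, N8, N3, N9, C1 and C6, in this reaction: `CS(=O)(=O)[N:8]=[N+:3]=[N-:9].C1[CH:6]=[CH:1]1>>CS(=O)(=O)[N:8]1[N:3]=[N:9][C@@H:1]2C[C@H:6]12`. As drawn, from left to right, this step is a 1,3-dipolar cycloaddition of an azide to an alkene. N8 of the azide `CS(=O)(=O)[N:8]=[N+:3]=[N-:9]` carries the sulfonyl group, and N9 is its terminal nitrogen. The partner `[CH:1]1=[CH:6]C1` is a ring of three carbons. Its double bond joins C6 and C1. Two bonds form, N8-C6 and N9-C1. C6-C1 drops to a single bond. N8-N3 drops to a single bond as well.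

How high above the two separate molecules does the saddle point lie? What becomes of that height as one kind of energy gives way to the next? And where does the step lead once the saddle point is passed?

Several answers are correct for this one saddle point, each tied to what it counts. We begin from the bare electronic energy. Unless something else is named, barriers are counted from the separated molecules and given in electronic energy, in the gas phase, at ωB97M-V/def2-TZVP//B3LYP-D3(BJ)/def2-SVP. In those terms the saddle point carries a barrier of 14.1 kcal/mol above the separated molecules, in electronic energy at ωB97M-V/def2-TZVP//B3LYP-D3(BJ)/def2-SVP in the gas phase.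

Now take the kinds of energy one at a time. Zero-point energy is the vibrational energy that a molecule keeps even at absolute zero. Including it, the saddle point carries a barrier of 15.2 kcal/mol above the separated molecules, in electronic energy with zero-point energy at ωB97M-V/def2-TZVP//B3LYP-D3(BJ)/def2-SVP in the gas phase. At B3LYP-D3(BJ)/def2-SVP in the gas phase, electronic energy with zero-point energy in place of electronic energy raises the barrier, counted from the separated molecules, by 1.1 kcal/mol.

Enthalpy comes next, and the saddle point then has a barrier of 14.5 kcal/mol above the separated molecules, in enthalpy at ωB97M-V/def2-TZVP//B3LYP-D3(BJ)/def2-SVP in the gas phase. At B3LYP-D3(BJ)/def2-SVP in the gas phase, enthalpy in place of electronic energy moves the barrier, counted from the separated molecules, by 0.4 kcal/mol: the two values count as about the same.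

Free energy follows, and here the calculation has a barrier of 27.0 kcal/mol above the separated molecules, in free energy (harmonic, 1 atm) at ωB97M-V/def2-TZVP//B3LYP-D3(BJ)/def2-SVP in the gas phase. At B3LYP-D3(BJ)/def2-SVP in the gas phase, free energy (harmonic, 1 atm) in place of electronic energy raises the barrier, counted from the separated molecules, by 12.9 kcal/mol.

Two further choices belong to free energy: the low modes and the standard state. Taking the low modes first, the saddle point has a barrier of 27.3 kcal/mol above the separated molecules, in free energy (low modes after Grimme, 1 atm) at ωB97M-V/def2-TZVP//B3LYP-D3(BJ)/def2-SVP in the gas phase. At B3LYP-D3(BJ)/def2-SVP in the gas phase, free energy (low modes after Grimme, 1 atm) in place of electronic energy raises the barrier, counted from the separated molecules, by 13.2 kcal/mol.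

For the standard state, the harmonic treatment gives a barrier of 25.1 kcal/mol above the separated molecules, in free energy (harmonic, 1 M) at ωB97M-V/def2-TZVP//B3LYP-D3(BJ)/def2-SVP in the gas phase. The low-mode treatment gives a barrier of 25.4 kcal/mol above the separated molecules, in free energy (low modes after Grimme, 1 M) at ωB97M-V/def2-TZVP//B3LYP-D3(BJ)/def2-SVP in the gas phase.

And where does the step lead? This step shows a reaction energy of -50.4 kcal/mol between the minima at the two ends of the path, in electronic energy at ωB97M-V/def2-TZVP//B3LYP-D3(BJ)/def2-SVP in the gas phase. The same step shows a reaction energy of -45.3 kcal/mol between the minima at the two ends of the path, in electronic energy at B3LYP-D3(BJ)/def2-SVP in the gas phase.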